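Two routes lead away from the same pair of molecules, `CC(C)[N:6]=[N+:4]=[N-:1]` and `C[C:2]#[C:9]Br`, and you have to tell them apart. Look at the structures. The nitrogen chain runs N6, N4, N1, with the isopropyl group on N6. In the other molecule a triple bond joins C2, which bears the methyl group, and C9, which bears the bromine. Each end of the nitrogen chain has to bond to one carbon, so a ring of five atoms closes. Which carbon goes to which nitrogen? That is the whole fork.

On the bromo-bearing carbon at terminal nitrogen path, N6-C2 forms and N1-C9 forms: `CC(C)[N:6]=[N+:4]=[N-:1].C[C:2]#[C:9]Br>>CC(C)[n:6]1[n:4][n:1][c:9](Br)[c:2]1C`. The product is `C[c:2]1[c:9](Br)[n:1][n:4][n:6]1C(C)C`, with the bromine carbon bonded to N1. On the bromo-bearing carbon at substituted nitrogen path, N6-C9 forms and N1-C2 forms: `CC(C)[N:6]=[N+:4]=[N-:1].C[C:2]#[C:9]Br>>CC(C)[n:6]1[n:4][n:1][c:2](C)[c:9]1Br`. The product is `C[c:2]1[n:1][n:4][n:6](C(C)C)[c:9]1Br`, with the bromine carbon bonded to N6. You have the same atoms and two different rings.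

So what do you want to know? How far have the new bonds come at each transition state? Do the two bonds of a path advance evenly? How high is each barrier, and do the two barriers differ at all?

Start with the bromo-bearing carbon at terminal nitrogen path. Its saddle point shows N6-C2 at 2.22 Å and N1-C9 at 2.21 Å at the transition state of the bromo-bearing carbon at terminal nitrogen path. Set the two distances side by side, and N6-C2 at the transition state of the bromo-bearing carbon at terminal nitrogen path, 2.22 Å, and N1-C9, 2.21 Å, are about the same. How far have these bonds come? For that you need a scale: bond orders are Wiberg bond orders in the IAO basis, at B3LYP-D3(BJ)/def2-SVP. On that scale, the two forming bonds have made 20% of their change in bond order on average at the transition state of the bromo-bearing carbon at terminal nitrogen path.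

Now turn to the bromo-bearing carbon at substituted nitrogen path, where the two carbons have swapped their nitrogen partners. Here the saddle point shows N6-C9 at 2.18 Å and N1-C2 at 2.25 Å at the transition state of the bromo-bearing carbon at substituted nitrogen path, and N1-C2 at the transition state of the bromo-bearing carbon at substituted nitrogen path, 2.25 Å, is longer than N6-C9, 2.18 Å. In bond order, the two forming bonds have made 21% of their change in bond order on average at the transition state of the bromo-bearing carbon at substituted nitrogen path.

How high are the two barriers? Both paths start from the same two molecules, and they share one zero. For the heights from here on, unless something else is named, an energy here is an electronic energy at ωB97M-V/def2-TZVP on geometries from B3LYP-D3(BJ)/def2-SVP in the gas phase, and a barrier is counted from the separated molecules. Putting the two paths side by side, from the bromo-bearing carbon at terminal nitrogen path to the bromo-bearing carbon at substituted nitrogen path the barrier in electronic energy above the separated molecules at ωB97M-V/def2-TZVP//B3LYP-D3(BJ)/def2-SVP in the gas phase goes down by 1.1 kcal/mol, from 21.1 kcal/mol to 20.0 kcal/mol. In the calculation, the bromo-bearing carbon at substituted nitrogen path is favoured over the bromo-bearing carbon at terminal nitrogen path, of the paths computed.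

What sets the two transition states apart? Take progress as your first question: the mean share of their change in bond order that the two forming bonds have made at the transition state of the bromo-bearing carbon at terminal nitrogen path, 20%, and that at the transition state of the bromo-bearing carbon at substituted nitrogen path, 21%, are about the same. And where do they stand on the way to the products? The transition state is early in both paths. How evenly do the two new bonds advance within each path? The synchronicity at the transition state of the bromo-bearing carbon at substituted nitrogen path, 0.94, is smaller than that at the transition state of the bromo-bearing carbon at terminal nitrogen path, 1.00. Bond by bond, N6-C2 and N1-C9 are about equally far along at the transition state of the bromo-bearing carbon at terminal nitrogen path, and N6-C9 and N1-C2 are about equally far along at the transition state of the bromo-bearing carbon at substituted nitrogen path.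

What about the two rings at the end of the paths? They carry the same groups at swapped positions. For these products, the reaction energy in electronic energy between the separate, relaxed molecules of the two sides at ωB97M-V/def2-TZVP//B3LYP-D3(BJ)/def2-SVP in the gas phase on the bromo-bearing carbon at terminal nitrogen path, -78.1 kcal/mol, is lower than that on the bromo-bearing carbon at substituted nitrogen path, -77.0 kcal/mol. Finally, set a further pair of barriers beside the gap you have already seen: the barrier in electronic energy above the separated molecules at B3LYP-D3(BJ)/def2-SVP in the gas phase on the bromo-bearing carbon at substituted nitrogen path, 14.4 kcal/mol, is lower than that on the bromo-bearing carbon at terminal nitrogen path, 16.0 kcal/mol.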